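How high is the barrier when dichlorocarbene adds to this alkyne, and how far does that number differ from one surrounding to another?

Let's read the two partners as drawn: `[Cl:6][C:1][Cl:8].CC(C)(c1c(F)c(F)c(F)c(F)c1F)[C:7]#[CH:5]>>CC(C)(c1c(F)c(F)c(F)c(F)c1F)[C:7]1=[CH:5][C@:1]1([Cl:6])[Cl:8]`. On the left, C1 carries Cl6 and Cl8 and nothing else, so it has two bonds and no hydrogen. That is dichlorocarbene, and both chlorines sit directly on the carbon that reacts. The other partner is a terminal alkyne. C5 is its end carbon and bears one hydrogen. C7 is the inner alkyne carbon, and its one further neighbour is a quaternary carbon. That quaternary carbon bears two methyl groups and a benzene ring, and the ring carries five fluorines, one on each of its remaining carbons. The ring is joined to the quaternary carbon and stands one atom away from C7, so the two ends of the triple bond differ: one bears a hydrogen, the other a carbon with three further groups.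

Now the right-hand side. C1 is bonded to both C5 and C7, and these three carbons make up a three-membered ring, a cyclopropene. C1-C5 forms and C1-C7 forms, so two new bonds meet at the carbene carbon. C5-C7 is drawn triple on the left and double on the right. C1 keeps both chlorines, C5 keeps its hydrogen, and C7 keeps its side chain. Every atom of both partners stands in the product.

No structure was relaxed in a solvent: each number there rests on single points at the gas-phase geometries and is set against the gas phase; energies are electronic, at B3LYP-D3(BJ)/def2-SVP, the barrier counted from the complex of the two partners; 0.5 kcal/mol or less counts as about the same. In the calculation, the addition of the carbene to the alkyne carries a barrier of 3.2 kcal/mol in the gas phase. C1 is the one carbon of the carbene partner, and both new bonds end on it. For acetonitrile, the conductor-like model raises the barrier by 0.3 kcal/mol; SMD lowers it by 0.3 kcal/mol: both count as about the same as in the gas phase. The side chain on C7, with its two methyl groups and its fluorinated ring, is drawn alike on both sides of the arrow. For toluene, the conductor-like model raises the barrier by 0.2 kcal/mol; SMD lowers it by 0.5 kcal/mol: both count as about the same as in the gas phase. Between the two solvents in the conductor-like model the barrier differs by 0.1 kcal/mol, which counts as about the same. By charge is meant the IAO charge. The labelled atoms are C1 with its chlorines Cl6 and Cl8 and the alkyne carbons C5 and C7; at them C1-C5 and C1-C7 form, C5-C7 passes from triple to double as drawn, and Cl6-C1 and C1-Cl8 are drawn single on both sides. The labelled atoms bear 0.15 e less charge, whatever its sign, at the transition state than at the reactant end of the path. Of every 100 steps computed alike whose labelled atoms bear over 0.10 e less charge, signs aside, at the transition state, acetonitrile in the conductor-like model lowers the barrier in 31, leaves it about the same in 35 and raises it in 34: this step is one of the 35 with about the same barrier; in SMD acetonitrile leaves this step's barrier about the same.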